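Notes to self on one step, as drawn: `N#C[c:6]1[cH:4][cH:8]o[cH:3]1.O=C/[CH:7]=[CH:5]/c1ccco1>>N#C[C:6]1=[CH:4][C@@H:8]2O[C@H:3]1[C@@H:5](c1ccco1)[C@@H:7]2C=O`. Start with the groups. In the left-hand molecule the cyano group sits on C6, a ring carbon bonded to C3 and C4, and both of those carry only hydrogen. C3 and C8 are the two carbons bonded to the ring oxygen, and they are the carbons that react. C3 stands right next to C6, while C8 has C4 between itself and C6. In the right-hand molecule the double bond C7-C5 has a formyl group on C7 and a second furan ring on C5, joined through the carbon next to that ring's oxygen. Each reacting carbon of this partner carries one group.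

Now the product. Two bonds form, C8-C7 and C3-C5. C7-C5 drops to a single bond, as do C8-C4 and C6-C3, and C4-C6 rises to a double bond, with the cyano group still on C6. The ring oxygen stays bonded to C3 and C8 and ends up as a bridge across a new six-membered carbon ring. As drawn, from left to right, this step is a Diels-Alder reaction.

The saddle point was located at B3LYP-D3(BJ)/def2-SVP, and the minima on both sides were optimised there too. Every other level below is a single point on those geometries. At that saddle point the reacting atoms form a ring of six atoms; the shape is endo, with formyl as the reference group, and s-cis at the carbonyl group on C7.

What is open: how high is the barrier at each level, on which side of zero does each reaction energy fall, and how far does each barrier stand from the one at the geometry's own level?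

Unless the sentence names something else, read every energy as electronic energy at B3LYP-D3(BJ)/def2-SVP in the gas phase and every barrier as measured from the separated molecules. The geometry's own level has a barrier of 20.1 kcal/mol above the separated molecules, in electronic energy at B3LYP-D3(BJ)/def2-SVP in the gas phase. Beside it stands a reaction energy that comes to -0.1 kcal/mol between the separate, relaxed molecules of the two sides, in electronic energy at B3LYP-D3(BJ)/def2-SVP in the gas phase.

What does M06-2X/6-31G(d) make of the same saddle point? On those geometries the calculation arrives at a barrier of 19.5 kcal/mol above the separated molecules, in electronic energy at M06-2X/6-31G(d)//B3LYP-D3(BJ)/def2-SVP in the gas phase. For the two sides of the step, it gives a reaction energy that comes to -7.6 kcal/mol between the separate, relaxed molecules of the two sides, in electronic energy at M06-2X/6-31G(d)//B3LYP-D3(BJ)/def2-SVP in the gas phase. From B3LYP-D3(BJ)/def2-SVP to M06-2X/6-31G(d)//B3LYP-D3(BJ)/def2-SVP the barrier, counted from the separated molecules, moves by 0.6 kcal/mol: the two values count as about the same; both barriers are in electronic energy in the gas phase.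

Same functional, another basis set: what comes out at M06-2X/def2-TZVP? On the same geometries the calculation comes to a barrier of 23.7 kcal/mol above the separated molecules, in electronic energy at M06-2X/def2-TZVP//B3LYP-D3(BJ)/def2-SVP in the gas phase. Next to it stands a reaction energy that comes to -1.8 kcal/mol between the separate, relaxed molecules of the two sides, in electronic energy at M06-2X/def2-TZVP//B3LYP-D3(BJ)/def2-SVP in the gas phase. From B3LYP-D3(BJ)/def2-SVP to M06-2X/def2-TZVP//B3LYP-D3(BJ)/def2-SVP the barrier, counted from the separated molecules, rises by 3.6 kcal/mol; both barriers are in electronic energy in the gas phase.

Another functional, on that same basis set: what about PBE0-D3(BJ)/def2-TZVP? Here, on those geometries again, the result is a barrier of 19.7 kcal/mol above the separated molecules, in electronic energy at PBE0-D3(BJ)/def2-TZVP//B3LYP-D3(BJ)/def2-SVP in the gas phase. The two sides of the step come with a reaction energy that comes to -5.1 kcal/mol between the separate, relaxed molecules of the two sides, in electronic energy at PBE0-D3(BJ)/def2-TZVP//B3LYP-D3(BJ)/def2-SVP in the gas phase. From B3LYP-D3(BJ)/def2-SVP to PBE0-D3(BJ)/def2-TZVP//B3LYP-D3(BJ)/def2-SVP the barrier, counted from the separated molecules, moves by 0.4 kcal/mol: the two values count as about the same; both barriers are in electronic energy in the gas phase.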